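What exactly changes between the two sides of this allylic sulfoxide step, and at which atoms?

Look first at the groups on the reacting atoms in the drawing: `C[C:1](C)=[CH:9][CH2:7][S@:3](C)=[O:5]>>C[C:1](C)([CH:9]=[CH2:7])[O:5][S:3]C`. The step drawn here, read from left to right, is a [2,3]-sigmatropic rearrangement of an allylic sulfoxide or selenoxide (the Mislow-Evans type).

On the left stands an allylic sulfoxide. C1 bears two methyl groups and a double bond to C9, C9 bears one hydrogen, and C7 is a methylene group joined to C9 and S3. S3 bears a methyl group and O5, and it is drawn with a defined configuration on the left side alone. On the right stands an allylic sulfenate ester, in which C1 bears two methyl groups, C9 and O5, C7 is a methylene end, and S3 bears a methyl group and O5. The new bond is C1-O5, between the carbon with the two methyl groups and the sulfoxide oxygen. C7-S3 is lost. C9-C7 rises to a double bond. C1-C9 drops to a single bond, and S3-O5 drops to a single bond.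

One set of geometries, optimised at B3LYP-D3(BJ)/def2-SVP, serves both levels; reaction energies are differences between the reactant and the product, each at its lowest located minimum; the comparison is of electronic energies in the gas phase. At B3LYP-D3(BJ)/def2-SVP this step's reaction energy is -8.0 kcal/mol; at ωB97M-V/def2-TZVP it is 1.1 kcal/mol, a shift of +9.1 kcal/mol; so the reaction energy changes sign with the level. Among the 139 steps counted for this class, the median shift is +8.8 kcal/mol and eight of ten fall between +2.1 kcal/mol and +10.7 kcal/mol; among those counted, this step lies inside that span. For a further step of this class, its reaction energy at B3LYP-D3(BJ)/def2-SVP plus 8.8 kcal/mol stands for the one at ωB97M-V/def2-TZVP, with a margin of 6.7 kcal/mol (how far the span above reaches from its median); that margin is on the change of level alone. On this step: -8.0 kcal/mol plus 8.8 kcal/mol gives 0.8 kcal/mol; at ωB97M-V/def2-TZVP the calculation gives 1.1 kcal/mol, 0.3 kcal/mol away, inside the margin.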